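`[CH2:1]=[NH+:3][CH2-:9].c1csc([C:7]#[CH:2])c1`

As drawn, a thiophene ring sits on C7 of the alkyne, attached through a ring carbon next to sulfur, while C2, the other alkyne carbon, carries one hydrogen: `[CH2:1]=[NH+:3][CH2-:9].c1csc([C:7]#[CH:2])c1>>c1csc([C:7]2=[CH:2][CH2:1][NH:3][CH2:9]2)c1`. In the partner, C1 and C9 are methylene ends, each with two hydrogens, and N3 between them carries one hydrogen. This partner is an open chain of three heavy atoms. N3 bears a formal positive charge and C9 a formal negative charge; C1 is joined to N3 by a double bond, and C9 is joined to N3 by a single bond. The alkyne is a thiophene with a carbon-carbon triple bond on its ring, open at the end that carries the hydrogen. Two bonds form in this step: C1-C2 joins one methylene end to the hydrogen-bearing alkyne carbon, and C9-C7 joins the other methylene end to the alkyne carbon that carries the thiophene ring. C1-N3 drops to a single bond, and C2-C7 drops to a double bond. The new ring of the product has five atoms, and N3 in it now bears no formal charge.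

For this reaction's class there is a card (a summary in numbers, counted over reactions of one class), made from 39 reactions that we computed ourselves; as drawn, each is a 1,3-dipolar cycloaddition of an azomethine ylide to an alkyne; all of them pair an azomethine ylide with a terminal alkyne; the card takes, of each reaction, the path that bonds the substituted carbon of the alkyne to an unsubstituted carbon end of the dipole; they have 7 to 11 non-hydrogen atoms in all. The level is ωB97M-V/def2-TZVP//B3LYP-D3(BJ)/def2-SVP in the gas phase, the energies are electronic, and a barrier counts from the separated molecules. From -2.4 kcal/mol to 1.9 kcal/mol run the middle eight tenths of the card's barriers; the median of all is -0.1 kcal/mol; a minus sign means a saddle point that lies below the separated molecules. With each member left out in turn, the median of the others misses its barrier by 1.7 kcal/mol on the mean and comes within two kcal/mol for 69% of them. The estimate for this reaction is -0.2 kcal/mol: the median of the members beside it. For this reaction the calculation gives a barrier of 1.3 kcal/mol. Among the card's barriers this one lies inside the span that holds eight of ten. The estimate is 1.5 kcal/mol too low; this miss is about as large as the card's mean error, 1.7 kcal/mol. Of the two forming bonds the card counts, in each reaction, the shorter and the longer; at the saddle point, for the shorter forming bond (C1-C2 here) the card's middle eight tenths run from 2.39 Å to 2.53 Å, the card's estimate is 2.51 Å, the calculated length 2.43 Å; for the longer forming bond (C9-C7 here) the card's middle eight tenths run from 2.51 Å to 2.66 Å, the card's estimate is 2.55 Å, the calculated length 2.64 Å.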